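`O=C1CC[N+:7](=[CH2:2])[N-:1]1.C[C:8]#[C:3]CO>>C[C:8]1=[C:3](CO)[CH2:2][N:7]2CCC(=O)[N:1]21`

`O=C1CC[N+:7](=[CH2:2])[N-:1]1.CC[C:3]#[C:8]C>>CC[C:3]1=[C:8](C)[N:1]2C(=O)CC[N:7]2[CH2:2]1`

Read from left to right, both reactions drawn here are of one class: each is a 1,3-dipolar cycloaddition of an azomethine imine to an alkyne.

Both the hydroxymethyl member and the ethyl member start from the same azomethine imine, a five-membered ring of two adjacent nitrogens and three carbons, one of them a carbonyl carbon. In this molecule N7 bears the formal positive charge and a double bond to the exocyclic methylene carbon C2, while its ring neighbour N1 bears the formal negative charge and is bonded to the carbonyl carbon. The partner in each member is an alkyne whose triple bond joins C3 and C8, and C8 carries a methyl group. Two bonds form in both reactions: C2-C3 and N1-C8. No bond breaks as drawn; C2-N7 drops to a single bond and C3-C8 drops to a double bond. The one group that is changed stands on C3: a hydroxymethyl group in the hydroxymethyl member, an ethyl group in the ethyl member. C3 gains a bond, so the varied group sits directly on a reacting atom. Each product is a fused bicycle of two five-membered rings sharing a nitrogen-nitrogen bond: the ring of the azomethine imine with its carbonyl group, and a new ring holding a carbon-carbon double bond. That double bond, C3-C8, carries the varied group on C3 and the methyl group on C8.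

Both members' barriers are counted from the separated molecules; a gap is called only where it is larger than 1.0 kcal/mol; each structure is optimised at B3LYP-D3(BJ)/def2-SVP, and the harmonic frequencies are computed on it at the same level; the level B3LYP-D3(BJ)/def2-SVP and the gas phase apply to every barrier here; a zero-point-corrected energy holds the electronic energy and the zero-point energy of the harmonic vibrations. In electronic energy one finds a barrier of 3.0 kcal/mol for the hydroxymethyl member and of 6.1 kcal/mol for the ethyl member; the gap is 3.1 kcal/mol, and the lower barrier is the hydroxymethyl member's. In the zero-point-corrected energy the barrier is 4.5 kcal/mol for the hydroxymethyl member and 7.4 kcal/mol for the ethyl member, a gap of 2.9 kcal/mol with the hydroxymethyl member as the lower. The barriers move by +1.5 kcal/mol for the hydroxymethyl member and by +1.3 kcal/mol for the ethyl member between electronic energy and the zero-point-corrected energy; the ethyl member's barrier less the hydroxymethyl member's makes a gap of +3.1 kcal/mol before the change and of +2.9 kcal/mol after, a move of 0.2 kcal/mol. For the 99 pairs counted in this class, which 121 reactions make up, 1.0 kcal/mol is the median size of a barrier's move and 0.2 kcal/mol that of a gap's; eight of ten gaps move by 0.3 kcal/mol or less; among the 71 pairs with a called gap in electronic energy the order is the same in the zero-point-corrected energy for 70, the other way round for none and too close to call for 1; this pair is among those counted. As for a further pair of this class, what the gap is in electronic energy serves as the estimate in the zero-point-corrected energy, and eight of ten stay within 0.3 kcal/mol of that; a barrier by itself moves by 1.0 kcal/mol in the median, at least twice as far as a gap (0.2 kcal/mol); what is counted is what the change of the kind of energy does to a pair's gap, not the error of the harmonic treatment. Here the gap moves by 0.2 kcal/mol, which is within the allowance of 0.3 kcal/mol; the hydroxymethyl member has the lower barrier in electronic energy and in the zero-point-corrected energy alike: the order holds.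

How often such an estimate holds was counted on some computed cases of the class; for further cases it may hold less often.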